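On the board we have `C(C1CC1)(C1CC1)=NOC[C@@H:4]([CH2:9]Nc1sc2ccccc2n1)[O:1][C:3](C)=[O:8]>>[C:3]([OH:8])(C)=[O:1].c12sc(N/[CH:9]=[CH:4]/CON=C(C3CC3)C3CC3)nc2cccc1`. The drawing shows a loss of acetic acid from an acetate.

On seeing these structures the forecaster thought of a single concerted step. It reasoned that O8 would reach over and take H9 from C9 while O1-C4 would break. Such a step should be strongly asynchronous. The forecaster pictured O1-C4 stretching ahead of the other changes. That should give the transition state an ion-pair character with a partly cationic C4.

How high, then? The forecaster judged C4 a secondary centre and expected some help from that. It argued that the neighbouring oxime ether methylene would withdraw electrons and destabilise positive charge at C4. This should offset part of the secondary advantage. The forecaster reasoned that the nitrogen on C9 would favour the developing enamine double bond and might ease the loss of H9. The forecaster assumed that the benzothiazole ring would pull the nitrogen lone pair away and reduce that benefit. The forecaster concluded that these effects would roughly cancel. The barrier should then be the one typical of a simple secondary acetate.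

On the lengths, the forecaster expected O1-C4 to stretch somewhat less than in a strongly cation-stabilised case because of the withdrawing neighbour. The forecaster pictured H9 between C9 and O8. H9 should sit somewhat nearer O8 because the acetate-like oxygen would be quite basic.

Let us read the drawing for ourselves before we go on. In the reactant C4 carries O1 of the acetate group and the methylene of the oxime ether. C9 carries H9 and the nitrogen on the benzothiazole ring. Going to the products, O8-H9 forms, while O1-C4 and C9-H9 break. C4-C9 becomes a double bond, C3-O1 becomes double, and C3-O8 drops to a single bond.

Now we hand the structures to the calculation. A neural network potential named OrbMol v2 provided the geometries and energies. The potential stands in for ωB97M-V with def2-TZVPD. A small network taught on like steps at the potential's target DFT level corrected each electronic energy. The scale is gas-phase electronic energy, from the minimum at the start of the path.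

We write down the balance of the step, a reaction energy that comes to 10.3 kcal/mol between the path's two minima, the products lying together as one complex. Beside it goes the height of the step, a 48.8 kcal/mol barrier. The blind forecast of 45.0 kcal/mol for the barrier came out 3.8 kcal/mol too low. The path was traced from a single starting conformer.

Now the geometry. Bond orders are Wiberg's, by GFN2-xTB. On the left of the board we have C9-H9 at 1.08 Å in the path's first minimum and O1-C4 measuring 1.45 Å at the reactant end of the path.

Let us move to the saddle point and take the acetate carbon C3, which shows a C3-O8 bond order of 1.38 at the saddle point and a C3-O1 bond order of 1.50. Between C4 and C9 we read a C4-C9 bond order of 1.37. The bond that H9 gives up has a C9-H9 bond order of 0.39, with C9-H9 measuring 1.38 Å in the transition state.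

For the carbon-oxygen bond at C4 the calculation returns an O1-C4 bond order of 0.33, with O1-C4 of length 1.96 Å at the transition state. The forecast of 2.10 Å for O1-C4 proved 0.14 Å too long.

That leaves the bond that forms. The acetic acid on the right of the board has an O8-H9 separation of 0.97 Å at the end of the path. The saddle point carries an O8-H9 bond order of 0.43 at the saddle point, with O8-H9 of length 1.23 Å at the saddle point. The forecast of 1.26 Å for O8-H9 lay 0.03 Å too long. The electronic energies include no zero-point energy, while a hydrogen moves in this step.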